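What does the step `C[C:1](=[S:9])[O:3][c:2]1cccc(C2OCCO2)c1>>C[C:1]([S:9][c:2]1cccc(C2OCCO2)c1)=[O:3]` change at its labelled atoms, and how high is its barrier? In the thiono ester `C[C:1](=[S:9])[O:3][c:2]1cccc(C2OCCO2)c1`, C1 bears a methyl group, a double bond to S9 and a single bond to O3, and O3 links C1 to C2, a carbon of a benzene ring. As drawn, from left to right, this step is a 1,3 shift of an aryl group from oxygen to sulfur in O-aryl thiono compounds. Both ring carbons next to C2 bear hydrogen. One of the two ring positions meta to C2 carries a cyclic acetal. That acetal is a five-membered ring of three carbons and two oxygens, and both of its oxygens are bound to the carbon joined to the benzene ring. In the reactant, S9 carries only its bond to C1, whereas O3 carries bonds to C1 and C2. The oxygen and the sulfur thus stand on the same carbon, and the aryl group passes between them. C2-O3 breaks and C1-S9 drops to a single bond in the same step. C2-S9 forms and O3-C1 rises to a double bond, which gives the thioester `C[C:1](=[O:3])[S:9][c:2]1cccc(C2OCCO2)c1`: C1 now bears the methyl group, a carbonyl oxygen and S9, and S9 links C1 to the benzene ring. Electronic energies in the gas phase, barriers from the reactant at its lowest located minimum; both levels on geometries from B3LYP-D3(BJ)/def2-SVP. At M06-2X/def2-TZVP this step's barrier is 47.1 kcal/mol, at ωB97M-V/def2-TZVP 44.4 kcal/mol: a move by -2.7 kcal/mol. In its class 253 steps are computed alike, median move -2.6 kcal/mol; eight of ten moves range from -2.8 kcal/mol to -2.4 kcal/mol: this step lies inside that span. For a next step of this class computed alike, add the class's median to its barrier at M06-2X/def2-TZVP and allow 0.2 kcal/mol either way for the barrier at ωB97M-V/def2-TZVP: in eight of ten cases or more a counted step stayed within the allowance. With no median added, this step's two barriers, 47.1 kcal/mol and 44.4 kcal/mol, are 2.7 kcal/mol apart; the sum with the median, 44.5 kcal/mol, is 0.1 kcal/mol off, within the allowance. This step is one of the 253 steps counted.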